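A chemist handed this step cold can see the two drawn molecules and which bonds are meant to change. The forecaster saw that much, with the level and medium named as well; it saw no energy, no length and no orbital from any calculation. The step as drawn is `c1ccc([N-:6][N+:7]#[CH:3])cc1.c1ccc([C:5]#[CH:8])nc1>>c1ccc(-[n:6]2[n:7][cH:3][c:5](-c3ccccn3)[cH:8]2)cc1`. As drawn, from left to right, this step is a 1,3-dipolar cycloaddition of a nitrile imine to an alkyne. Partner A is `[CH:3]#[N+:7][N-:6]c1ccccc1`, which bears C3, N6 and N7, and partner B is `[CH:8]#[C:5]c1ccccn1`, which bears C5 and C8.

Partner A has a hydrogen on C3, a triple bond from C3 to N7, a positive charge on N7 and a negative charge on N6, which also carries the phenyl ring. Partner B is a terminal alkyne: C8 carries the hydrogen and C5 carries the pyridine ring. Two bonds must form, C3-C5 and N6-C8. The product is a five-membered ring with its two nitrogens side by side, a phenyl ring on one of them and the pyridine ring on one of its carbons.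

The forecaster reasoned that both bonds should form at once and that closing the new ring should make the step strongly downhill. It concluded that the transition state should be early, with long forming bonds. The forecaster judged that the phenyl group on N6 and the pyridine ring on the alkyne should each stabilize the reactants somewhat and raise the barrier. It reasoned that C3 attacking the substituted carbon C5 should add further to the barrier. The forecaster argued that the carbon end of partner A should carry the larger orbital coefficient, so C3-C5 should be the shorter of the two forming bonds and N6-C8 should stay noticeably longer.

The geometry of the computed transition state comes first. On the carbon-carbon side the structure has C3-C5 measuring 2.30 Å at the transition state. The forecast of 2.25 Å for C3-C5 proved 0.05 Å too short, which counts as a hit. On the nitrogen side the calculation has N6-C8 measuring 2.51 Å. The forecast of 2.45 Å for N6-C8 proved 0.06 Å too short, which counts as a hit. Set beside those stand C3-C5 measuring 1.43 Å at the product end of the path and N6-C8 measuring 1.37 Å.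

By bond order is meant the Wiberg bond order in the IAO basis, by charge the IAO charge, at B3LYP-D3(BJ)/def2-SVP. How far have the forming bonds come? The transition state has a bond order of 0.21 for C3-C5 at the transition state and a bond order of 0.16 for N6-C8. The two triple bonds of the drawing stand at a bond order of 2.18 for C3-N7 and a bond order of 2.59 for C5-C8. C3-C5 has covered 17% of the way to its product bond order, and N6-C8 has covered 13% of the way to its product bond order. The two forming bonds have made 15% of their change in bond order on average. C3-C5 and N6-C8 are about equally far along at the transition state. Along the path the bonds change in one stage. The blind forecast that the transition state would be early holds: the transition state is early.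

The charges on the four reacting atoms can be read in pairs. C3 carries -0.19 e on C3 at the reactant end of the path and then -0.09 e on C3 at the transition state. N6 carries -0.26 e on N6 at the reactant end of the path and then -0.21 e on N6 at the transition state. On partner B, C5 has -0.04 e on C5 at the reactant end of the path and then -0.07 e on C5 at the transition state. C8 has -0.17 e on C8 at the reactant end of the path and then -0.19 e on C8 at the transition state.

Next come the frontier orbitals of the separate molecules. Partner A offers the HOMO of partner A at -5.9 eV at B3LYP-D3(BJ)/def2-SVP and the LUMO of partner A at -1.5 eV at B3LYP-D3(BJ)/def2-SVP. Partner B offers the HOMO of partner B at -6.9 eV at B3LYP-D3(BJ)/def2-SVP and the LUMO of partner B at -1.5 eV at B3LYP-D3(BJ)/def2-SVP. The gap from the HOMO of partner B to the LUMO of partner A at B3LYP-D3(BJ)/def2-SVP, 5.4 eV, is larger than the gap from the HOMO of partner A to the LUMO of partner B at B3LYP-D3(BJ)/def2-SVP, 4.5 eV.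

The energies close the account. Unless something else is named, barriers are counted from the separated molecules and given in electronic energy, in the gas phase, at PBE0-D3(BJ)/def2-TZVP//B3LYP-D3(BJ)/def2-SVP. Getting the partners into shape has a price: the electronic distortion energy of partner B at B3LYP-D3(BJ)/def2-SVP in the gas phase, 5.9 kcal/mol, is smaller than that of partner A, 9.4 kcal/mol. What pays it back is an electronic interaction energy of -12.6 kcal/mol between the two distorted partners at the transition state at B3LYP-D3(BJ)/def2-SVP in the gas phase. The 9.4 kcal/mol of electronic energy to distort partner A, the 5.9 kcal/mol of electronic energy to distort partner B and the electronic interaction energy of -12.6 kcal/mol between them add up to the barrier of 2.7 kcal/mol in electronic energy above the separated molecules at B3LYP-D3(BJ)/def2-SVP in the gas phase. The last energy is a barrier of 4.3 kcal/mol above the separated molecules, in electronic energy at PBE0-D3(BJ)/def2-TZVP//B3LYP-D3(BJ)/def2-SVP in the gas phase. The blind forecast of 13.0 kcal/mol for the barrier in electronic energy above the separated molecules at PBE0-D3(BJ)/def2-TZVP//B3LYP-D3(BJ)/def2-SVP in the gas phase proved 8.7 kcal/mol too high.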